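`C=[C:7](/[CH:5]=[CH:3]\O)[CH:9](N)[NH2:8]`

Making C3-H8 while breaking N8-H8 and C9-C7 in `C=[C:7](/[CH:5]=[CH:3]\O)[CH:9](N)[NH2:8]>>[H]/[N:8]=[CH:9]\N.C=[C:7]=[CH:5][CH2:3]O`: what does that take, and how far does the barrier of this step depend on the kind of calculation?

In this step a carbon-hydrogen bond forms, a carbon-carbon bond breaks, a hydrogen-nitrogen bond breaks, a carbon-carbon single bond becomes a double bond, a carbon-nitrogen single bond becomes a double bond and a carbon-carbon double bond becomes a single bond; the steps of its class, steps that start from one molecule, taken from two public data sets and computed anew, all share this pattern of bonds between the same elements. The class takes in which changing bonds share an atom and leaves out all else in a structure; in size the members go up to 10 non-hydrogen atoms.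

The reactant is one open chain. C7 carries a terminal methylene group by a double bond, and its two single bonds run to C5 and C9. C5 bears one hydrogen and is double-bonded to C3, and C3 bears one hydrogen and a hydroxyl group. That end of the molecule is an enol. C9 bears one hydrogen, the amino group N8 and a second amino group. N8 carries two hydrogens, and H8 is one of them.

H8 passes from N8 to C3: N8-H8 breaks and C3-H8 forms. C9-C7 breaks, and the chain comes apart there. C9-N8 rises to a double bond, C7-C5 rises to a double bond, and C3-C5 drops to a single bond. At the saddle point the reacting atoms form a ring of six atoms: C3, C5, C7, C9, N8 and H8.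

Two molecules come out. One is `[H]/[N:8]=[CH:9]\N`, where the new double bond to N8 stands beside the second amino group on C9, and N8 keeps one hydrogen. The other is the allene `C=[C:7]=[CH:5][CH2:3]O`, where C7 has double bonds on both sides, and C3 now bears two hydrogens.

Geometries from B3LYP-D3(BJ)/def2-SVP; on them electronic energies in the gas phase, barriers from the minimum at the reactant end of the path. From B3LYP/def2-SVP to B3LYP-D3(BJ)/def2-SVP this step's barrier goes from 54.5 kcal/mol to 54.1 kcal/mol: by -0.4 kcal/mol. Among the 62 steps of its class computed alike the median move is -0.8 kcal/mol; between -1.5 kcal/mol and -0.2 kcal/mol lie eight of ten: this step lies inside that span. What carries over to a next step computed alike is the barrier at B3LYP/def2-SVP plus the class's median, with an allowance of 0.7 kcal/mol, as an estimate of the barrier at B3LYP-D3(BJ)/def2-SVP: the sum lay that near in eight of ten or more of the steps counted. Taken as it is, this step's barrier at B3LYP/def2-SVP misses the one at B3LYP-D3(BJ)/def2-SVP by 0.4 kcal/mol; once the median is added the distance is 0.4 kcal/mol (the sum: 53.7 kcal/mol): within the allowance. The 62 steps counted include this step. On the same geometries the more reliable ωB97M-V/def2-TZVP gives this step a barrier of 62.9 kcal/mol.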